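We start where the forecaster started: this five-membered ring should lose carbon monoxide in a cheletropic extrusion. Let us put the whole step on the board: `COC[C:10]1=[C:5](c2ccccc2)[O:9][C:6](=[O:8])[C:3]1=[O:7]>>COC[C:10]([C:5](c1ccccc1)=[O:9])=[C:3]=[O:7].[C-:6]#[O+:8]`.

Now we read the drawing slowly. The ring runs C10, C5, O9, C6, C3 and back to C10. C5 carries the phenyl group and C10 carries the methoxymethyl group, and those two carbons share the ring double bond. C6 and C3 each carry a carbonyl oxygen, O8 on C6 and O7 on C3. Two bonds break, O9-C6 and C6-C3, and that frees C6 to leave with O8 as carbon monoxide. What remains is an open chain. In it O9-C5 rises to a double bond, C3-C10 rises to a double bond, and C10-C5 drops to a single bond, while in the departing carbon monoxide C6-O8 rises to a triple bond. C10, C3 and O7 end up as a ketene beside a phenyl ketone.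

What would someone with only this drawing say about the height of the climb? The forecaster reasoned that the very stable leaving fragment should help. It argued that two sigma bonds must be weakened until the gain from the products arrives, and that this should set the height of the barrier.

What about the shape of the saddle point? The forecaster expected C6-C3 to be the more stretched bond because C3 would become the ketene carbon and cleavage there would relieve the repulsion between the adjacent carbonyls. The forecaster reasoned that O9-C6 should stretch less because its ester-like bonding would steady it. The forecaster concluded that the transition state should sit in the middle of the path because both bonds would be partly broken and the product geometry not yet reached.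

Now we turn to the calculation. For everything from here on, the level is PBE0-D3(BJ)/def2-TZVP//B3LYP-D3(BJ)/def2-SVP in the gas phase and the energies are given in free energy (harmonic, 1 atm), unless something else is named; a barrier is counted from the reactant at its lowest located minimum.

We take the height of the climb to begin with. The calculation gives a barrier of 33.5 kcal/mol in free energy (harmonic, 1 atm) above the reactant at its lowest located minimum at PBE0-D3(BJ)/def2-TZVP//B3LYP-D3(BJ)/def2-SVP in the gas phase. The blind forecast of 31.0 kcal/mol for the barrier in free energy (harmonic, 1 atm) above the reactant at its lowest located minimum at PBE0-D3(BJ)/def2-TZVP//B3LYP-D3(BJ)/def2-SVP in the gas phase lies 2.5 kcal/mol under the calculated value.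

For the step as a whole, from the ring to the two separate products, we write down a reaction energy of 10.7 kcal/mol in free energy (harmonic, 1 atm) between the separate, relaxed molecules of the two sides at PBE0-D3(BJ)/def2-TZVP//B3LYP-D3(BJ)/def2-SVP in the gas phase.

Next we go to the two bonds that break, one at a time. The optimised structures have O9-C6 measuring 1.39 Å at the reactant end of the path and then O9-C6 measuring 2.12 Å at the transition state. The forecast of 1.85 Å for O9-C6 is 0.27 Å shorter than the calculated value.

The other ring bond at C6 is next on the board. Here we read C6-C3 measuring 1.55 Å at the reactant end of the path and then C6-C3 measuring 2.17 Å at the transition state. The forecast of 2.10 Å for C6-C3 is 0.07 Å shorter than the calculated value and counts as a hit.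

Lengths are only part of the story, and we want the bonding too. For that, by bond order is meant the Wiberg bond order in the IAO basis, by charge the IAO charge, at B3LYP-D3(BJ)/def2-SVP.

The bonds of the open chain show an O9-C5 bond order of 1.60 at the transition state, a C3-C10 bond order of 1.45 and a C10-C5 bond order of 1.15. The two carbonyl ends show a C6-O8 bond order of 2.41 and a C3-O7 bond order of 1.97.

Let us also write the charges beside each other, atom by atom. At the departing carbon the calculation has C6 with a charge of 0.47 e at the reactant end of the path and C6 with a charge of 0.25 e at the transition state. For the ring oxygen we have O9 with a charge of -0.32 e at the reactant end of the path and O9 with a charge of -0.42 e at the transition state.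

That leaves the two bonds around C6 once more, now by bond order. The bond order of C6-C3 at the transition state, 0.29, is larger than that of O9-C6, 0.21. O9-C6 has made 79% of its change in bond order at the transition state, and C6-C3 has made 67% of its change in bond order. The forecast that C6-C3 would be the more stretched bond does not hold: O9-C6 has lengthened more and is further broken. On average the two breaking bonds stand at 73% of their change in bond order. Along the path the bonds change in one stage. As for the position along the path, the blind forecast that the transition state would be central does not hold: the saddle point is late. For steps of this kind the more reliable ωB97M-V/def2-TZVP puts the reaction energy about 11 kcal/mol lower than PBE0-D3(BJ)/def2-TZVP does, which would make it about 0 kcal/mol in free energy for this step. For steps of this kind ωB97M-V/def2-TZVP puts the barrier about 5 kcal/mol lower than PBE0-D3(BJ)/def2-TZVP does.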